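`C[C:2](=O)[N:4]1[NH+]=[C-:3]1`

Before any number is trusted, it pays to ask what exactly is being moved, and where. The atoms at which the bonds change form a ring of three: C2, C3 and N4. C2 is the carbonyl carbon of an acetyl group, C3 is a ring carbon that carries a formal negative charge in the starting structure, and N4 is the ring nitrogen that holds the acetyl group. The reactant is `C[C:2](=O)[N:4]1[NH+]=[C-:3]1`, the product `C[C:2](=O)[C:3]1=[N:4]N1`.

What can be read off these two drawings? The small ring of one carbon and two nitrogens is there on both sides. The acetyl group is attached to nitrogen in the reactant and to carbon in the product. So the acetyl carbon moves from one ring atom to its neighbour. C3-C2 forms. C2-N4 breaks. The formal charges on C3 and on the second nitrogen are gone in the product as drawn.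

The drawings leave several things open. Does the acetyl group leave the nitrogen and then attach to the carbon, or is it held by both on the way across? Where on the path does the top of the energy lie? How high is that top?

To answer any of this, one has to know what is being counted. On the vocabulary, by bond order is meant the Wiberg bond order in the IAO basis, by charge the IAO charge. On the energies, what follows is electronic energy at B3LYP-D3(BJ)/def2-SVP in the gas phase wherever nothing else is named, with each barrier counted from the minimum at the reactant end of the path.

The place to start looking is on the way up, and the thing to look at there is how each of the two ring atoms holds the acetyl carbon. The calculation gives this much: 28% into the stretch of the path in which the bonds change, the electronic energy at B3LYP-D3(BJ)/def2-SVP in the gas phase stands at 16.5 kcal/mol above the minimum at the reactant end of the path; C3-C2 is 1.95 Å long (bond order 0.22), C2-N4 is 1.60 Å long (0.73).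

That is one position only, and a sceptic wants to know where the summit stands relative to it. According to the calculation, the transition state comes at 50% of the stretch of the path in which the bonds change. The height of that summit is the next thing to be known. The calculation gives a barrier of 23.1 kcal/mol in electronic energy above the minimum at the reactant end of the path at B3LYP-D3(BJ)/def2-SVP in the gas phase. Does this value hang on the method alone? With the same geometries, a second method yields a barrier of 22.1 kcal/mol in electronic energy above the minimum at the reactant end of the path at ωB97M-V/def2-TZVP//B3LYP-D3(BJ)/def2-SVP in the gas phase.

Now to the other side of the summit. The same two distances and the same two bond orders are the quantities to check, with attention to which ring atom now holds the acetyl carbon. In the calculation, 77% into the stretch of the path in which the bonds change, the electronic energy at B3LYP-D3(BJ)/def2-SVP in the gas phase stands at 14.1 kcal/mol above the minimum at the reactant end of the path; C3-C2 is 1.59 Å long (bond order 0.80), C2-N4 is 1.97 Å long (0.18).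

Two positions on a path are snapshots, and the question of sequence asks for a statement on the whole course. Is the acetyl carbon ever free of both ring atoms, or bound in full to both? As for the sequence found by the calculation, along the path C2-N4 and C3-C2 change together.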